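All four paths start from the same two molecules, the diene `[CH2:4]=[CH:9]/[CH:1]=[CH:6]/F` and the alkene `[CH2:8]=[CH:7]C(=O)OCC#N`, and all four end in a six-membered ring. The fluorine stands on C6 at one terminus of the diene, and C4 is the methylene end at the other. The ester group stands on C7 of the alkene, and C8 is its methylene end. In every path, C9-C1 rises to a double bond, C4-C9 drops to a single bond, C1-C6 drops to a single bond, and C7-C8 drops to a single bond.

The fork lies in how the ends pair up. On the meta paths, C4-C7 forms and C6-C8 forms, and the fluorine and the ester group end up on ring carbons separated by C8. On the ortho paths, C4-C8 forms and C6-C7 forms, and these two groups end up on neighbouring ring carbons. Each pairing then goes by two names, endo and exo, with the same bonds changing under both. Written with labels, the exo meta path is `F/[CH:6]=[CH:1]/[CH:9]=[CH2:4].N#CCOC(=O)[CH:7]=[CH2:8]>>N#CCOC(=O)[C@@H:7]1[CH2:4][CH:9]=[CH:1][C@@H:6](F)[CH2:8]1` and the endo ortho path is `F/[CH:6]=[CH:1]/[CH:9]=[CH2:4].N#CCOC(=O)[CH:7]=[CH2:8]>>N#CCOC(=O)[C@@H:7]1[C@H:6](F)[CH:1]=[CH:9][CH2:4][CH2:8]1`. At all four transition states the reacting atoms form a ring of six atoms, and in all four the ester carbonyl group is s-cis to the reacting C7-C8 double bond.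

How far have the new bonds come at each transition state, and how high is each barrier? Within each path, which new bond has come further?

Charges are IAO charges and bond orders are Wiberg bond orders in the IAO basis, at B3LYP-D3(BJ)/def2-SVP. Take the exo meta path: the two forming bonds have made 34% of their change in bond order on average at the transition state of the exo meta path. Energies are given in electronic energy at ωB97M-V/def2-TZVP//B3LYP-D3(BJ)/def2-SVP in the gas phase, unless something else is named, and a barrier is counted from the separated molecules. The calculation arrives at a barrier on the exo meta path of 15.8 kcal/mol in electronic energy above the separated molecules at ωB97M-V/def2-TZVP//B3LYP-D3(BJ)/def2-SVP in the gas phase. The endo meta path comes next: the two forming bonds have made 34% of their change in bond order on average at the transition state of the endo meta path. Here the computed structure stands at a barrier on the endo meta path of 14.6 kcal/mol in electronic energy above the separated molecules at ωB97M-V/def2-TZVP//B3LYP-D3(BJ)/def2-SVP in the gas phase. Turning to the other pairing, the two forming bonds have made 34% of their change in bond order on average at the transition state of the endo ortho path. That saddle point comes with a barrier on the endo ortho path of 14.2 kcal/mol in electronic energy above the separated molecules at ωB97M-V/def2-TZVP//B3LYP-D3(BJ)/def2-SVP in the gas phase. For the remaining member, the two forming bonds have made 34% of their change in bond order on average at the transition state of the exo ortho path. Its saddle point comes with a barrier on the exo ortho path of 15.2 kcal/mol in electronic energy above the separated molecules at ωB97M-V/def2-TZVP//B3LYP-D3(BJ)/def2-SVP in the gas phase. On position along the path, the transition state is early in all four paths.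

Now the two endo paths side by side: the barrier in electronic energy above the separated molecules at ωB97M-V/def2-TZVP//B3LYP-D3(BJ)/def2-SVP in the gas phase of the endo ortho path and that of the endo meta path lie 0.4 kcal/mol apart, which counts as about the same. On this pair, the endo ortho path and the endo meta path lie too close to name a winner. Across the pairings, the barrier in electronic energy above the separated molecules at ωB97M-V/def2-TZVP//B3LYP-D3(BJ)/def2-SVP in the gas phase on the endo ortho path, 14.2 kcal/mol, is lower than that on the exo meta path, 15.8 kcal/mol. For the two exo paths, the barrier in electronic energy above the separated molecules at ωB97M-V/def2-TZVP//B3LYP-D3(BJ)/def2-SVP in the gas phase on the exo meta path, 15.8 kcal/mol, and that on the exo ortho path, 15.2 kcal/mol, are about the same. The series as a whole spans a range of 1.6 kcal/mol between the lowest and the highest value of the barrier in electronic energy above the separated molecules at ωB97M-V/def2-TZVP//B3LYP-D3(BJ)/def2-SVP in the gas phase in the series.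

How evenly do the two new bonds develop? In rising order of the synchronicity at the transition state: the endo ortho path, 0.65, and the exo ortho path, 0.66, about the same; the endo meta path, 0.77, and the exo meta path, 0.78, about the same. Which bond has come further on each meta path? In the calculation, at the transition state of the endo meta path, C6-C8 is further along than C4-C7, and at the transition state of the exo meta path, C6-C8 is further along than C4-C7. For the ortho pairing, at the transition state of the endo ortho path, C4-C8 is further along than C6-C7, and at the transition state of the exo ortho path, C6-C7 is less advanced than C4-C8.

What lies beyond each transition state? The exo meta product comes with a reaction energy of -49.1 kcal/mol in electronic energy between the separate, relaxed molecules of the two sides at ωB97M-V/def2-TZVP//B3LYP-D3(BJ)/def2-SVP in the gas phase on the exo meta path. The endo meta product comes with a reaction energy of -47.9 kcal/mol in electronic energy between the separate, relaxed molecules of the two sides at ωB97M-V/def2-TZVP//B3LYP-D3(BJ)/def2-SVP in the gas phase on the endo meta path. The endo ortho product comes with a reaction energy of -47.6 kcal/mol in electronic energy between the separate, relaxed molecules of the two sides at ωB97M-V/def2-TZVP//B3LYP-D3(BJ)/def2-SVP in the gas phase on the endo ortho path. The exo ortho product comes with a reaction energy of -48.1 kcal/mol in electronic energy between the separate, relaxed molecules of the two sides at ωB97M-V/def2-TZVP//B3LYP-D3(BJ)/def2-SVP in the gas phase on the exo ortho path.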